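`C[CH:8]=[C:5]=O.C1COC(C[CH:7]=[O:6])O1`

The single change between the two reactions is the group on C8 of the ketene: a methyl group in the methyl member, `C[CH:8]=[C:5]=O`, and a fluorine atom in the fluoro member, `O=[C:5]=[CH:8]F`. Everything else is identical. The partner in both is the aldehyde `[O:6]=[CH:7]CC1OCCO1`, with a methylene link between its carbonyl group and a five-membered acetal ring. In the ketene, C5 carries the oxygen and is doubly bonded to C8; in the aldehyde, C7 is doubly bonded to O6. Two new bonds form, C8-C7 and C5-O6. C8-C5 drops to a single bond, and C7-O6 drops to a single bond. The product of each member is a lactone with a four-membered ring: `C[C@@H]1C(=O)O[C@H]1CC1OCCO1` for methyl and `O=C1O[C@H](CC2OCCO2)[C@H]1F` for fluoro.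

The varied group sits directly on a reacting atom: C8 gains the new bond C8-C7. It stands next to C5, which gains the new bond C5-O6. What does this exchange do to the barrier? Does its effect show at the bond made by C8 itself, at the bond made by its neighbour C5, or at both? What happens to the charges on the reacting atoms, and where does each reaction end?

On the energies that enter from here on, energies are given in electronic energy at ωB97M-V/def2-TZVP//B3LYP-D3(BJ)/def2-SVP in the gas phase, unless something else is named, and a barrier is counted from the separated molecules. Between the two ketenes, going from the fluoro member to the methyl member raises the barrier in electronic energy above the separated molecules at ωB97M-V/def2-TZVP//B3LYP-D3(BJ)/def2-SVP in the gas phase by 11.8 kcal/mol, from 10.0 kcal/mol to 21.8 kcal/mol.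

The transition states of the two members come next. For these, by bond order is meant the Wiberg bond order in the IAO basis, by charge the IAO charge, at B3LYP-D3(BJ)/def2-SVP. In the calculation, the transition state is early in both members. The place to begin is the bond at the changed atom. At this bond, C8-C7 at the transition state of the fluoro member, 2.46 Å, is longer than that bond at the transition state of the methyl member, 2.37 Å. The other new bond stands one atom away from the varied group. For that bond and the aldehyde carbon, the two members are about the same in the C5-O6 distance and the charge on C7, all at the transition state.

How is charge placed on the remaining reacting atoms? At the atom that bears the varied group, the charge on C8 at the transition state of the methyl member, -0.30 e, is more negative than that at the transition state of the fluoro member, -0.06 e. At its neighbour in the ketene, the charge on C5 at the transition state of the fluoro member, 0.41 e, is more negative than that at the transition state of the methyl member, 0.44 e. On the aldehyde oxygen, the charge on O6 at the transition state of the methyl member, -0.38 e, is more negative than that at the transition state of the fluoro member, -0.33 e.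

Both reactions end at the lactone, and the reaction energy in electronic energy between the separate, relaxed molecules of the two sides at ωB97M-V/def2-TZVP//B3LYP-D3(BJ)/def2-SVP in the gas phase for the methyl member, -35.5 kcal/mol, is higher than that for the fluoro member, -47.7 kcal/mol. Beside the first pair of barriers stands a second: the barrier in electronic energy above the separated molecules at B3LYP-D3(BJ)/def2-SVP in the gas phase for the fluoro member, 4.4 kcal/mol, is lower than that for the methyl member, 16.8 kcal/mol.

Does the C8-C7 distance at the transition state go along with the barrier here?

In this pair the lower barrier in electronic energy above the separated molecules at ωB97M-V/def2-TZVP//B3LYP-D3(BJ)/def2-SVP in the gas phase goes with the longer C8-C7 distance at the transition state.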